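`O=[N+]([O-])c1ccc([C@@H:7]2[CH:6]=[CH:9][CH2:3][CH:2]=[CH:5]2)cc1`

C7 bears H7 and a phenyl ring with a nitro group para to the point of attachment, while C3, across the six-membered ring from C7, bears H3 and a second hydrogen. The ring carries no other substituent, and each of its remaining four carbons bears one hydrogen. The reaction as drawn is `O=[N+]([O-])c1ccc([C@@H:7]2[CH:6]=[CH:9][CH2:3][CH:2]=[CH:5]2)cc1>>O=[N+]([O-])c1ccc(-[c:7]2[cH:6][cH:9][cH:3][cH:2][cH:5]2)cc1.[H][H]`. The step drawn here, read from left to right, is a loss of dihydrogen from a cyclohexa-1,4-diene to an arene. In the reactant the ring runs from C7 through C6, C9, C3, C2 and C5 and closes back on C7. C6-C9 and C2-C5 are its two double bonds, and its other four ring bonds are drawn single. In the nitro group the nitrogen has a formal positive charge and one oxygen a formal negative charge. C7 and C3 are not bonded to each other, and H7 and H3 start on these two separate carbons. Two bonds break, H7-C7 and C3-H3. One bond forms, H7-H3, and that bond is the whole of the second product, `[H][H]`. The other product, `O=[N+]([O-])c1ccc(-[c:7]2[cH:6][cH:9][cH:3][cH:2][cH:5]2)cc1`, has the six carbons of the ring as an arene ring, linked through C7 to the nitrophenyl group. In that arene ring, C7-C6, C7-C5, C9-C3 and C3-C2, drawn single in the reactant, and C6-C9 and C2-C5, drawn double there, are all ring bonds of one kind. Nothing was optimised in a solvent model: the gas-phase geometries are kept, and the energy in such a model is computed on them as they are; the barriers told here are electronic energies, all at B3LYP-D3(BJ)/def2-SVP; barriers are heights above the reactant at its lowest located minimum. From a conductor-like polarizable continuum model of acetonitrile to the SMD (solvation model based on density) continuum model of acetonitrile this step's barrier goes from 45.2 kcal/mol to 45.4 kcal/mol, and the shift is +0.2 kcal/mol. Taking the 117 counted steps of the class together, the median shift of the barrier is +0.3 kcal/mol; eight of ten lie between +0.2 kcal/mol and +0.3 kcal/mol; this step, itself counted, lies at the lower edge of that span. For a further step that belongs to this class, the barrier in the SMD model of acetonitrile is estimated as the one in the conductor-like model of acetonitrile plus 0.3 kcal/mol, the margin being 0.1 kcal/mol, the span's greatest distance from the median; what the margin covers is the shift's spread among the counted steps, not a model's error. Carried out on this step, the rule gives 45.2 kcal/mol plus 0.3 kcal/mol, that is 45.5 kcal/mol; the calculation in the SMD model of acetonitrile gives 45.4 kcal/mol; the two lie 0.1 kcal/mol apart, inside the margin; had nothing been added, 0.2 kcal/mol would lie between the two.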